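`COC[C:6](=[O:8])[SiH3:1]`

In the reactant, the carbonyl carbon C6 carries three groups: the doubly bound oxygen O8, the silyl group through Si1, and a methoxymethyl chain. The methylene carbon of that chain is bound to C6, and its ether oxygen lies one atom away from C6. Si1 bears three hydrogens and no other substituent. The step as drawn is `COC[C:6](=[O:8])[SiH3:1]>>COC[C:6][O:8][SiH3:1]`. The step drawn here, read from left to right, is a 1,2-shift of silicon from carbon to oxygen in an acylsilane. On the right-hand side, C6 is bound only to the methylene carbon and to O8, while Si1 is bound to O8. Si1-O8 forms, Si1-C6 breaks, and C6-O8 drops to a single bond.

From these structures, one would expect silicon to swing across the carbon-oxygen bond. The forecaster pictured a bridged arrangement with Si1 bound partly to both C6 and O8. The forecaster reasoned that a carbene product should lie well above the acylsilane. The forecaster concluded that the transition state should therefore resemble the carbene more than the acylsilane and come late. The forecaster reasoned that in a bridged shift the bond to the departing centre should be the more advanced change. The breaking of Si1-C6 should therefore run ahead of the forming of Si1-O8. The forecaster judged that nothing pointed to an intermediate or a hidden second event, so the path should run as a single smooth stage. The forecaster inferred the height of the barrier from the need to generate a carbene in one concerted migration.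

For the energies that come next, barriers are counted from the minimum at the reactant end of the path; unless something else is named they are given in electronic energy, in the gas phase, at B3LYP-D3(BJ)/def2-SVP. For the bonds, bond orders are Wiberg bond orders in the IAO basis and charges are IAO charges. With Si1 and its two partners in view, at 37% of the stretch of the path in which the bonds change the electronic energy at B3LYP-D3(BJ)/def2-SVP in the gas phase is 39.2 kcal/mol above the minimum at the reactant end of the path, with Si1-O8 at 1.83 Å (bond order 0.44), Si1-C6 at 2.05 Å (0.49). Where does the transition state lie? The transition state lies at 37% of the stretch of the path in which the bonds change. The blind forecast that the transition state would be late does not hold: judged by how far the bond changes have come at the transition state, 54% on average (under 40% early, over 60% late), the transition state is central; the per cent of the stretch says where it lies on the way, which is another measure. The blind forecast that Si1-C6 would change before Si1-O8 along the path stays open: the calculation does not settle it. For the profile as a whole, the forecast that the path would run in one stage holds: the path runs in one stage. Returning to Si1-O8 and Si1-C6, at 75% of the stretch of the path in which the bonds change the electronic energy at B3LYP-D3(BJ)/def2-SVP in the gas phase is 37.4 kcal/mol above the minimum at the reactant end of the path, with Si1-O8 at 1.76 Å (bond order 0.60), Si1-C6 at 2.29 Å (0.22). The calculation arrives at a 35.6 kcal/mol reaction energy in electronic energy between the minima at the two ends of the path at B3LYP-D3(BJ)/def2-SVP in the gas phase. How high is the barrier? The calculation gives a 31.6 kcal/mol barrier in electronic energy above the minimum at the reactant end of the path at ωB97M-V/def2-TZVP//B3LYP-D3(BJ)/def2-SVP in the gas phase. Beside it stands a 39.2 kcal/mol barrier in electronic energy above the minimum at the reactant end of the path at B3LYP-D3(BJ)/def2-SVP in the gas phase. The blind forecast of 30.0 kcal/mol for the barrier in electronic energy above the minimum at the reactant end of the path at B3LYP-D3(BJ)/def2-SVP in the gas phase was 9.2 kcal/mol too low. With the geometries unchanged, a better level, ωB97M-V/def2-TZVP, gives this step a reaction energy of +28.4 kcal/mol.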